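`C[CH:7]1C[C:3]1(C)[N:1]=[C:5]=O`

A: Take the ring of atoms in which the bonds change. At the saddle point the reacting atoms N1, C5, C3 and C7 form a ring of four.

B: Show me the starting structure and tell me what is joined to what.

A: The reactant is `C[CH:7]1C[C:3]1(C)[N:1]=[C:5]=O`. C3 and C7 are neighbours in a cyclopropane. C3 carries a methyl group and the isocyanate nitrogen N1, and N1 is joined to the carbonyl carbon C5. C7 carries the other methyl group.

B: And the product?

A: It is `C[CH:7]1C[C:3]2(C)[C:5](=O)[N:1]12`. The C3-C7 bond breaks. The C3-C5 bond forms, and the C7-N1 bond forms. N1-C5 drops to a single bond. The oxygen stays doubly bonded to C5.

B: So N1 and C5 end up between the two carbons that were joined directly, and the product is bicyclic with C3 and N1 shared by both rings. Two bonds made, one broken, all in the same step. How high is the saddle point, and where were the geometries found?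

A: The convention comes ahead of any number: the level is B3LYP-D3(BJ)/def2-SVP in the gas phase and the energies are given in electronic energy, unless something else is named; a barrier is counted from the minimum at the reactant end of the path. For the climb out of the isocyanate the calculation gives a barrier of 81.5 kcal/mol in electronic energy above the minimum at the reactant end of the path at B3LYP-D3(BJ)/def2-SVP in the gas phase.

B: Where does the bicyclic product lie against the reactant?

A: The calculation puts it at a reaction energy of 39.3 kcal/mol in electronic energy between the minima at the two ends of the path at B3LYP-D3(BJ)/def2-SVP in the gas phase.

B: Keep the saddle point and both minima as optimised, and change only the level of the energy. What happens with the same functional and basis set, once the dispersion term is left out?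

A: For that change, going from B3LYP-D3(BJ)/def2-SVP to B3LYP/def2-SVP//B3LYP-D3(BJ)/def2-SVP, in electronic energy in the gas phase, raises the barrier, counted from the minimum at the reactant end of the path, by 1.2 kcal/mol. The calculation then gives a barrier of 82.7 kcal/mol in electronic energy above the minimum at the reactant end of the path at B3LYP/def2-SVP//B3LYP-D3(BJ)/def2-SVP in the gas phase.

B: And the energy of the step itself there?

A: The calculation gives a reaction energy of 39.6 kcal/mol in electronic energy between the minima at the two ends of the path at B3LYP/def2-SVP//B3LYP-D3(BJ)/def2-SVP in the gas phase.

B: Now the other functional, with the other basis set. How much does the number move?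

A: There, going from B3LYP-D3(BJ)/def2-SVP to M06-2X/def2-TZVP//B3LYP-D3(BJ)/def2-SVP, in electronic energy in the gas phase, lowers the barrier, counted from the minimum at the reactant end of the path, by 2.8 kcal/mol. The calculation gives a barrier of 78.7 kcal/mol in electronic energy above the minimum at the reactant end of the path at M06-2X/def2-TZVP//B3LYP-D3(BJ)/def2-SVP in the gas phase.

B: And the product?

A: The calculation gives a reaction energy of 38.4 kcal/mol in electronic energy between the minima at the two ends of the path at M06-2X/def2-TZVP//B3LYP-D3(BJ)/def2-SVP in the gas phase.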